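In `CC/[CH:4]=[CH:1]/[O:3][CH2:8]/[CH:7]=[CH:5]\C` the ether oxygen O3 joins two unsaturated arms. On one side stands the vinyl unit, C1 bonded to O3 and doubly bonded to C4, and C4 carries an ethyl group. On the other side stands the allyl unit: the methylene carbon C8 is bonded to O3, then comes C7, which is doubly bonded to C5, and C5 carries a methyl group. The vinyl double bond is drawn trans and the allyl double bond cis. In the product `CC[C@H:4]([C@@H:5](C)[CH:7]=[CH2:8])[CH:1]=[O:3]` the oxygen belongs to an aldehyde group and C8 has become the end of a terminal vinyl group. One bond forms, C4-C5, and one bond breaks, O3-C8. C1-O3 rises to a double bond and so does C8-C7. C4-C1 drops to a single bond and so does C7-C5. The six reacting atoms form a ring of six atoms at the transition state, and its shape is a boat. C4 and C5 both become stereocentres.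

From the structures alone a forecaster expected one pericyclic shift through one cyclic transition state, with no hidden intermediate on the way. The forecaster reasoned that the ether bond would be the weaker partner and should cleave while the new carbon-carbon bond would still be long. It reasoned that the transition state should stand about midway between the two ends. For the height of the climb, the forecaster argued that joining two secondary carbons should add to the cost. The forecaster thought that the boat should cost more than the corresponding chair, so it expected a barrier above that of a plain chair case.

Two conventions come before any number: the level is B3LYP-D3(BJ)/def2-SVP in the gas phase and the energies are given in electronic energy, unless something else is named; a barrier is counted from the minimum at the reactant end of the path. Likewise, bond orders are Wiberg bond orders in the IAO basis.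

What does the top of the path cost? The saddle point corresponds to a 31.1 kcal/mol barrier in electronic energy above the minimum at the reactant end of the path at B3LYP-D3(BJ)/def2-SVP in the gas phase. An energy on the same geometry with the second functional yields a 37.5 kcal/mol barrier in electronic energy above the minimum at the reactant end of the path at ωB97M-V/def2-TZVP//B3LYP-D3(BJ)/def2-SVP in the gas phase. On the height of the climb, the blind forecast of 32.0 kcal/mol for the barrier in electronic energy above the minimum at the reactant end of the path at B3LYP-D3(BJ)/def2-SVP in the gas phase came out 0.9 kcal/mol too high, which counts as a hit.

Where on the path does this top lie? In the calculation, the transition state comes at 38% of the stretch of the path in which the bonds change. The blind forecast that the transition state would be central holds: judged by how far the bond changes have come, the transition state is central.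

The two bonds to watch just beyond the saddle point are the ether bond and the new carbon-carbon contact, each with its length and bond order. Here, 49% into the stretch of the path in which the bonds change, the electronic energy at B3LYP-D3(BJ)/def2-SVP in the gas phase stands at 29.8 kcal/mol above the minimum at the reactant end of the path; C4-C5 is 2.37 Å long (bond order 0.38), O3-C8 is 2.15 Å long (0.23).

Do these two bonds change as a pair or in sequence? For the ether bond, O3-C8 reaches half of its change at 31% of the stretch of the path in which the bonds change. For the other bond, C4-C5 reaches half of its change at 57% of that stretch. As to the sequence, the blind forecast that O3-C8 would change before C4-C5 along the path holds: along the path O3-C8 changes before C4-C5. Regarding the number of stages, the forecast that the path would run in one stage holds: along the path the bonds change in one stage.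

What remains to look at is the product end, where the aldehyde and the terminal vinyl group are drawn and C4 and C5 are joined. At that end, 99% into the stretch of the path in which the bonds change, the electronic energy at B3LYP-D3(BJ)/def2-SVP in the gas phase stands at 2.4 kcal/mol above the minimum at the reactant end of the path; C4-C5 is 1.69 Å long (bond order 0.89), O3-C8 is 2.56 Å long (0.01).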